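In `COc1ccc(C2[CH2:2][N:4]([C:1](c3sc4nnc(C)c(C)c4c3N)=[O:5])[CH2:3]2)cc1`, compound P, a benzene ring with a methoxy group at its far end is joined by a single bond to a carbon of an azetidine, and the azetidine nitrogen N4 carries the carbonyl carbon C1. From C1 the chain continues to a thiophene fused along one edge to a pyridazine, whose ring carbons hold a pair of methyl groups, while an amino group sits on the thiophene carbon beside the one bonded to C1. In `C[C:9]([N:8]1[CH2:6][C@@]2(CCN(c3ccc(C(=O)Nc4cc(-c5cccs5)ccc4N)cn3)C2)C[CH2:7]1)=[O:10]`, compound Q, N8 belongs to a pyrrolidine that shares one spiro carbon with a second pyrrolidine. The nitrogen of that second ring is bonded to a pyridine, which leads through a secondary amide to a benzene ring bearing an amino group and a thiophene. At the moving part both drawings hold a carbonyl carbon bonded to a ring nitrogen whose other neighbours are methylene groups. In each the step is a turn around the carbon-nitrogen bond in a tertiary amide. The differences there are plain: N4 sits in the azetidine and N8 in a pyrrolidine, C1 bears the fused thiophene and C9 a methyl group. In compound Q, C6 is bonded directly to the spiro carbon, whereas C7 is bonded to a methylene group. C3 and C2 of compound P are alike in the drawing, so any gap between the ends comes from the shape of the rest. OrbMol v2 (a neural network potential) provided coordinates and energies. The side of O5 of compound P is held by C3 at the outset and by C2 at the finish. At the top C1-N4 of compound P comes to 1.43 Å; it is 1.36 Å at the outset and 1.36 Å at the finish. The potential stands in for ωB97M-V with def2-TZVPD. At the outset C7 of compound Q stands on the side of O10, and at the finish C6 does. At the outset C9-N8 of compound Q is 1.36 Å, at the top 1.45 Å, at the finish 1.36 Å. Counting starts at the starting form, in gas-phase electronic energy. The rotations meet an 11.0 kcal/mol barrier for compound P and a climb of 16.1 kcal/mol to the saddle point for compound Q. Each barrier comes from one starting conformer only. The end minus the start of compound P comes to 0.2 kcal/mol, and the two count as level. A single way over the top was located per molecule, and more may exist. End minus start of compound Q is 0.0 kcal/mol, too little to call one the lower. Compound P passes over a barrier 5.1 kcal/mol lower than that of compound Q. The methoxybenzene hangs on the azetidine carbon opposite N4, and the pyridine chain hangs on the spiro partner ring. The molecules differ in more than the groups beside the axis.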